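`COC(=O)[C:8]#[N+:5][N-:3]C.C[C:2]#[CH:4]`

The ring to keep in mind: at the transition state the reacting atoms form a ring of five, running C8, N5, N3, C4, C2 and closing back on C8, and the reaction as drawn is `COC(=O)[C:8]#[N+:5][N-:3]C.C[C:2]#[CH:4]>>COC(=O)[c:8]1[n:5][n:3](C)[cH:4][c:2]1C`. Now each reactant, atom by atom. The left-hand one, `C[N-:3][N+:5]#[C:8]C(=O)OC`, is an open chain: a methyl ester group on C8, C8 triple-bonded to N5, N5 single-bonded to N3, and a methyl group on N3. Formal charges as drawn: plus on N5, minus on N3. The two ends of the three-atom unit are C8 and N3. The right-hand one, `[CH:4]#[C:2]C`, has three carbons, with a triple bond between C2 and C4; C2 carries a methyl group and C4 carries the terminal hydrogen. That gives two ends on each reactant, and two ways of pairing them. Which pairing does this step take? Read it off the product, `COC(=O)[c:8]1[n:5][n:3](C)[cH:4][c:2]1C`: C8 meets C2 and N3 meets C4. C8-C2 and N3-C4 are the two new bonds. Note the result for later: the carbon with the ester group now stands next to the carbon with the methyl group, and the methylated nitrogen stands next to the carbon with the hydrogen. The product as drawn has one five-membered ring, made of C8, N5, N3, C4 and C2. Every atom of both reactants is still there, C4 keeps its hydrogen, and the ester and both methyl groups stay on the atoms that carried them. Both formal charges are gone from the product as drawn.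

Each number in a solvent rests on single points at the gas-phase geometries, in electronic energy at B3LYP-D3(BJ)/def2-SVP, and is set against the gas phase; the barrier is counted from the complex of the two partners; up to 0.5 kcal/mol counts as about the same. For this step the calculation gives a barrier of 11.3 kcal/mol in the gas phase. With the conductor-like model, acetonitrile raises the barrier by 0.7 kcal/mol; toluene raises it by 0.4 kcal/mol: the second counts as about the same as in the gas phase. With SMD, acetonitrile raises the barrier by 0.8 kcal/mol; toluene raises it by 0.5 kcal/mol: the second counts as about the same as in the gas phase. Which of the two continuum models is used, the conductor-like one or SMD, moves the barrier by no more than 0.5 kcal/mol for either solvent. Charges are IAO charges. The labelled atoms are C8, N5 and N3 of the open chain and C2 and C4 of the triple bond, and at them C8-C2 and N3-C4 form while C8-N5 and C2-C4 each drop to a double bond. The labelled atoms bear 0.19 e less charge, whatever its sign, at the transition state than at the reactant end of the path. Take 100 steps computed alike whose labelled atoms bear over 0.10 e less charge, signs aside, at the transition state: acetonitrile in the conductor-like model lowers the barrier in 31 of them, leaves it about the same in 37 and raises it in 32; this step is among the 32 with the higher barrier; in SMD acetonitrile raises this step's barrier.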